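What do the bonds do in `C/[N+:9]([CH2-:5])=[CH:1]\C#N.N#C[C:7]#[CH:8]>>C[N:9]1[CH2:5][CH:8]=[C:7](C#N)[C@H:1]1C#N`, and what does the calculation make of this step?

C1-C7 and C5-C8 are the two bonds to make. As drawn, from left to right, this step is a 1,3-dipolar cycloaddition of an azomethine ylide to an alkyne.

Take the ylide on the left. N9 carries a methyl group and a formal positive charge, and it is double-bonded to C1. C1 holds one hydrogen and a cyano group. C5 is a methylene end on N9 and bears the formal negative charge. The alkyne on the other side has its triple bond between C7 and C8: C7 holds a cyano group, and C8 holds one hydrogen. In the product, C1-C7 joins the two cyano-bearing carbons, and C5-C8 joins the methylene end to the hydrogen-bearing carbon of the alkyne. The ring that closes has five members: N9, C5, C8, C7 and C1. C7-C8 is a double bond in this ring, and the carbon-nitrogen double bond of the ylide is a single bond there. No bond of either reactant is lost outright. The formal charges are gone, and the product is a neutral molecule. C1 is a stereocentre as drawn, with its hydrogen, its cyano group, N9 and C7 around it.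

One set of geometries, optimised at B3LYP-D3(BJ)/def2-SVP, serves both levels; the energies are electronic, in the gas phase; a reaction energy is the difference between the separate, relaxed molecules of the two sides. This step's reaction energy reads -66.4 kcal/mol at B3LYP/def2-SVP and -72.6 kcal/mol at B3LYP-D3(BJ)/def2-SVP: a shift of -6.2 kcal/mol. Within the class, over 482 counted steps, the median shift is -7.4 kcal/mol, with eight of ten between -9.2 kcal/mol and -6.0 kcal/mol; this step is among those counted and lies inside that span. For a further step in this class, its reaction energy at B3LYP/def2-SVP less 7.4 kcal/mol stands for the one at B3LYP-D3(BJ)/def2-SVP, allowing 1.8 kcal/mol, that span's farthest reach from its median; it is the shift's spread that the margin measures: how near either level comes to the true value is another matter. On this step: -66.4 kcal/mol less 7.4 kcal/mol gives -73.8 kcal/mol; at B3LYP-D3(BJ)/def2-SVP the calculation gives -72.6 kcal/mol, 1.2 kcal/mol away, inside the margin.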